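Two molecules start every path: `CO[c:6]1o[cH:7][cH:3][cH:1]1`, a furan ring with a methoxy group on C6, and `c1coc(C[CH:4]=[O:9])n1`, an aldehyde whose carbon C4 carries a methylene link to an oxazole ring. The carbon-oxygen double bond C4-O9 adds across C6 and C7, the two ring carbons next to the ring oxygen, and the paths differ in which end goes to which carbon. The ortho orientation joins C4 to C6: its endo member runs `CO[c:6]1o[cH:7][cH:3][cH:1]1.c1coc(C[CH:4]=[O:9])n1>>CO[C@:6]12O[C@H:7]([CH:3]=[CH:1]1)[O:9][C@@H:4]2Cc1ncco1`, and C6-C4 and C7-O9 form. The meta orientation joins C4 to C7: its endo member runs `CO[c:6]1o[cH:7][cH:3][cH:1]1.c1coc(C[CH:4]=[O:9])n1>>CO[C@:6]12O[C@H:7]([CH:3]=[CH:1]1)[C@H:4](Cc1ncco1)[O:9]2`, and C7-C4 and C6-O9 form.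

Each orientation also goes by two names. The endo ortho product `CO[C@:6]12[CH:1]=[CH:3][C@H:7]([O:9][C@@H:4]1Cc1ncco1)O2` and the exo ortho product `CO[C@:6]12[CH:1]=[CH:3][C@H:7]([O:9][C@H:4]1Cc1ncco1)O2` have the same atoms joined and differ in their drawn configuration, and the same goes for the endo meta product `CO[C@@:6]12[CH:1]=[CH:3][C@@H:7](O1)[C@H:4](Cc1ncco1)[O:9]2` and the exo meta product `CO[C@:6]12[CH:1]=[CH:3][C@H:7](O1)[C@H:4](Cc1ncco1)[O:9]2`. On all four paths, C4-O9, C1-C6 and C3-C7 drop to single bonds and C1-C3 rises to a double bond. The reacting atoms form a ring of six atoms at each transition state. How far has each new bond come at that point, what barrier does each path have, and what goes with the barrier?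

How far have the new bonds come on the ortho paths? The bond orders are of Wiberg's kind, in the IAO basis and the charges are IAO charges, at B3LYP-D3(BJ)/def2-SVP. The calculation finds that C6-C4 has made 60% of its change in bond order at the transition state of the endo ortho path, and C7-O9 has made 41% of its change in bond order. For the same two bonds, C6-C4 has made 60% of its change in bond order at the transition state of the exo ortho path, and C7-O9 has made 38% of its change in bond order.

And on the meta paths, where C4 bonds to C7 and O9 to C6? In the optimised structures, C7-C4 has made 68% of its change in bond order at the transition state of the endo meta path, and C6-O9 has made 27% of its change in bond order. The other meta structure has its own figures: C7-C4 has made 66% of its change in bond order at the transition state of the exo meta path, and C6-O9 has made 27% of its change in bond order.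

Which of the two new bonds has come further on each path? On the ortho side, C6-C4 is further along than C7-O9 at the transition state of the endo ortho path, and at the transition state of the exo ortho path, C6-C4 is further along than C7-O9. On the meta side, at the transition state of the endo meta path, C7-C4 is further along than C6-O9, and C7-C4 is further along than C6-O9 at the transition state of the exo meta path. Where along the path do these structures stand? In the computed profiles, the transition state is central in all four paths.

How high are the four barriers? What follows is electronic energy at ωB97M-V/def2-TZVP on geometries from B3LYP-D3(BJ)/def2-SVP in the gas phase, with each barrier counted from the separated molecules, wherever nothing else is named. In rising order of the barrier in electronic energy above the separated molecules at ωB97M-V/def2-TZVP//B3LYP-D3(BJ)/def2-SVP in the gas phase: the endo meta path, 10.9 kcal/mol; the exo meta path, 12.3 kcal/mol; the endo ortho path, 21.1 kcal/mol; the exo ortho path, 23.9 kcal/mol. For the pair that shares the meta orientation, the endo meta path is favoured over the exo meta path, of the paths computed, and the barrier in electronic energy above the separated molecules at ωB97M-V/def2-TZVP//B3LYP-D3(BJ)/def2-SVP in the gas phase of the endo meta path lies 1.4 kcal/mol below that of the exo meta path. Set beside the endo ortho path, the barrier in electronic energy above the separated molecules at ωB97M-V/def2-TZVP//B3LYP-D3(BJ)/def2-SVP in the gas phase of the endo meta path lies 10.2 kcal/mol below that of the endo ortho path. Set beside the exo ortho path, the barrier in electronic energy above the separated molecules at ωB97M-V/def2-TZVP//B3LYP-D3(BJ)/def2-SVP in the gas phase of the endo meta path lies 13.0 kcal/mol below that of the exo ortho path.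

Which charges do the two ring carbons and C4 carry at these structures? The calculation places 0.34 e on C6 at the transition state of the endo ortho path, 0.17 e on C7 and 0.11 e on C4. For the meta orientation it places 0.49 e on C6 at the transition state of the endo meta path, 0.02 e on C7 and 0.15 e on C4.

And the aldehyde oxygen O9? In rising order of the charge on O9 at the transition state: the endo meta path, -0.57 e, and the exo meta path, -0.56 e, about the same; the endo ortho path, -0.48 e, and the exo ortho path, -0.48 e, about the same. Does the charge on O9 go along with the barrier here?
Among the four paths, in every pair that differs in both, the lower barrier in electronic energy above the separated molecules at ωB97M-V/def2-TZVP//B3LYP-D3(BJ)/def2-SVP in the gas phase goes with the more negative charge on O9 at the transition state; in two further pairs the barrier differs though that charge does not.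

Now the reaction energies. In rising order of the reaction energy in electronic energy between the separate, relaxed molecules of the two sides at ωB97M-V/def2-TZVP//B3LYP-D3(BJ)/def2-SVP in the gas phase: the endo meta path, -8.9 kcal/mol, and the exo meta path, -8.9 kcal/mol, about the same; the exo ortho path, -4.1 kcal/mol, and the endo ortho path, -3.3 kcal/mol, about the same. Does the reaction energy go along with the barrier here?
Among the four paths, in every pair that differs in both, the lower barrier in electronic energy above the separated molecules at ωB97M-V/def2-TZVP//B3LYP-D3(BJ)/def2-SVP in the gas phase goes with the lower reaction energy between the separate, relaxed molecules of the two sides; in two further pairs the barrier differs though the reaction energy does not.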